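In `C[C:8]#[N+:7][O-:9].CC1(C)CC(C)(C)[C:4]1=[S:6]>>CC1(C)CC(C)(C)[C:4]12[O:9][N:7]=[C:8](C)[S:6]2`, C8 carries a methyl group and is triply bonded to N7, which is bonded to O9; the drawing puts a positive formal charge on N7 and a negative one on O9. C4 is double-bonded to S6 and belongs to a four-membered ring. Both ring carbons next to C4 carry two methyl groups each, and the ring atom opposite C4 is a methylene carbon. Partner A is `C[C:8]#[N+:7][O-:9]`, which bears N7, C8 and O9, and partner B is `CC1(C)CC(C)(C)[C:4]1=[S:6]`, which bears C4 and S6.

As drawn, from left to right, this step is a 1,3-dipolar cycloaddition of a nitrile oxide to a thiocarbonyl group.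

Two bonds form, C8-S6 and O9-C4, and a ring of five atoms closes through C4, O9, N7, C8 and S6. C4 then stands in both rings. S6-C4 drops to a single bond, while C8-N7, drawn triple on the left, is drawn double on the right. Do the two new bonds arise in one stage or two, and how long are they at the saddle point? The optimised structure has C8-S6 at 2.39 Å and O9-C4 at 2.41 Å at the transition state. Against these stand a C8-S6 distance of 1.77 Å at the product end of the path and an O9-C4 distance of 1.43 Å. Along the path the bonds change in one stage.

How far has each bond come at the saddle point? The charges are IAO charges and the bond orders are of Wiberg's kind, in the IAO basis, at B3LYP-D3(BJ)/def2-SVP. C8-S6 stands at 28% of its change in bond order at the transition state, and O9-C4 stands at 23% of its change in bond order. Compared directly, the bond order of O9-C4 at the transition state, 0.22, is smaller than that of C8-S6, 0.30. The calculation assigns a synchronicity of 0.89 at the transition state. The bonds already present among the reacting atoms show a bond order of 2.15 for C8-N7 at the transition state, a bond order of 1.59 for S6-C4 and a bond order of 1.38 for N7-O9. Where does that place the saddle point between the two ends? The saddle point is early.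

Energies come next. Energies are given in electronic energy at ωB97X-D/def2-SVP//B3LYP-D3(BJ)/def2-SVP in the gas phase, unless something else is named, and a barrier is counted from the separated molecules. Which pairing of frontier orbitals lies closer in energy? The gap from the HOMO of partner A to the LUMO of partner B at B3LYP-D3(BJ)/def2-SVP, 5.0 eV, is smaller than the gap from the HOMO of partner B to the LUMO of partner A at B3LYP-D3(BJ)/def2-SVP, 6.5 eV. How high is the barrier? On the geometries optimised at B3LYP-D3(BJ)/def2-SVP, the saddle point's and those of the minima on both sides, the barrier in electronic energy above the separated molecules in the gas phase comes to 2.7 kcal/mol at B3LYP-D3(BJ)/def2-SVP, 6.6 kcal/mol at M06-2X/6-31G(d), 5.7 kcal/mol at PBE0-D3(BJ)/def2-TZVP, 10.5 kcal/mol at ωB97X-D/def2-TZVP and 7.3 kcal/mol at ωB97X-D/def2-SVP. How does a continuum medium around the molecules change it? Going from the gas phase to the SMD (solvation model based on density) continuum model of acetonitrile at B3LYP-D3(BJ)/def2-SVP, in electronic energy, raises the barrier, counted from the separated molecules, by 3.6 kcal/mol. Going from the gas phase to the SMD (solvation model based on density) continuum model of toluene at B3LYP-D3(BJ)/def2-SVP, in electronic energy, raises the barrier, counted from the separated molecules, by 2.8 kcal/mol. Where does the step end? It ends with a reaction energy of -42.3 kcal/mol in electronic energy between the separate, relaxed molecules of the two sides at ωB97X-D/def2-SVP//B3LYP-D3(BJ)/def2-SVP in the gas phase.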